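`CC(C)[C:2]#[N+:6][O-:5].C[C:3]#[C:7]Br>>CC(C)[c:2]1[n:6][o:5][c:7](Br)[c:3]1C`

`CC(C)[C:2]#[N+:6][O-:5].CS[C:7]#[C:3]C>>CS[c:7]1[o:5][n:6][c:2](C(C)C)[c:3]1C`

Read from left to right, both reactions drawn here are of one class: each is a 1,3-dipolar cycloaddition of a nitrile oxide to an alkyne.

Both reactions start from the same nitrile oxide: an isopropyl group on C2, C2 triple-bonded to N6, N6 carrying the formal plus charge and bonded to O5, which carries the formal minus charge. The alkyne in both has a methyl group on C3, and C3 is triple-bonded to C7. Two new bonds form in each reaction, C2-C3 and O5-C7, and they tie the two molecules into a ring through C2, N6, O5, C7 and C3. No bond breaks as drawn: C2-N6, N6-O5 and C3-C7 remain bonds of that ring. The one thing changed is the group on C7. In the bromo member that group is a bromine atom; in the methylthio member it is a sulfur carrying a methyl group, joined to C7 through the sulfur. Either way the group sits directly on a reacting atom: C7 is one end of the new O5-C7 bond. Each product is an isoxazole, a five-membered ring of three carbons, one nitrogen and one oxygen. It carries the isopropyl group on C2, the methyl group on C3 and, on C7, the bromine of the bromo member or the methylthio group of the methylthio member.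

Every barrier below is an electronic energy in the gas phase; both levels use one set of geometries, optimised at B3LYP-D3(BJ)/def2-SVP; for either member a barrier is the height above the separated molecules; at 1.0 kcal/mol or less a gap counts as too close to call.

At B3LYP/def2-SVP the calculation gives 20.8 kcal/mol for the bromo member and 19.2 kcal/mol for the methylthio member: the two lie 1.6 kcal/mol apart, and the methylthio member has the lower barrier.

At B3LYP-D3(BJ)/def2-SVP, the bromo member has a barrier of 13.9 kcal/mol and the methylthio member one of 11.6 kcal/mol: the methylthio member has the lower barrier, by 2.3 kcal/mol.

Set against B3LYP/def2-SVP, B3LYP-D3(BJ)/def2-SVP moves the bromo member's barrier by -6.9 kcal/mol and the methylthio member's by -7.6 kcal/mol: the gap (the methylthio member's barrier less the bromo member's) goes from -1.6 kcal/mol to -2.3 kcal/mol and so moves by 0.7 kcal/mol.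

Over 182 counted pairs, made of 139 reactions of this class, 6.2 kcal/mol is the median size of a barrier's move and 0.5 kcal/mol that of a gap's; eight of ten gaps move by 1.0 kcal/mol or less; counted over the 102 pairs whose gap is called at B3LYP/def2-SVP: the same order at B3LYP-D3(BJ)/def2-SVP in 87, the other order in none, too close to call in 15; the count takes in this pair too.

Should a further pair of this class come up, carry the gap over from B3LYP/def2-SVP to B3LYP-D3(BJ)/def2-SVP unchanged and allow 1.0 kcal/mol, which covers eight cases of ten; against a gap's 0.5 kcal/mol, a barrier's own median move is 6.2 kcal/mol: twice as much or more; the 1.0 kcal/mol comes from the spread of the gaps' moves and says nothing of the error of either level.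

With 0.7 kcal/mol, the move of this pair's gap lies within the allowance of 1.0 kcal/mol; the pair's order holds: the methylthio member has the lower barrier at B3LYP/def2-SVP and at B3LYP-D3(BJ)/def2-SVP.

How often such an estimate holds was counted on some computed cases of the class; for further cases it may hold less often.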